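`COCc1ccc([C:8]#[N+:6][S-:5])cc1.Br[C:1]#[CH:3]>>COCc1ccc(-[c:8]2[n:6][s:5][c:1](Br)[cH:3]2)cc1`

`O=Cc1ccc([C:8]#[N+:6][S-:5])cc1.Br[C:1]#[CH:3]>>O=Cc1ccc(-[c:8]2[n:6][s:5][c:1](Br)[cH:3]2)cc1`

Taken from left to right as drawn, each of the two reactions is a 1,3-dipolar cycloaddition of a nitrile sulfide to an alkyne.

The methoxymethyl member and the formyl member use the same alkyne, bromoacetylene, and the same reacting end on the other partner. In the alkyne, C1 carries the bromine, C3 carries the hydrogen, and a triple bond joins them. The partner is a nitrile sulfide on a benzene ring: the ring is bonded to C8, C8 is triple-bonded to N6 with its formal plus charge, and N6 is bonded to S5 with its formal minus charge. That makes two molecules on the left-hand side of each reaction. The right-hand side is one molecule, built on a new five-membered ring. Taken in order round that ring, its atoms are C8, N6, S5, C1 and C3. Two new bonds close it in both reactions: C8-C3 and S5-C1. The triple bonds C8-N6 and C3-C1 are gone as such, and both now stand as ring bonds. The formal charges on N6 and S5 are gone as well.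

The one change between the reactions is a group on the benzene ring. The methoxymethyl member has a methylene carbon on the ring, joined to an oxygen that bears a methyl group. The formyl member has a carbon on the ring that is doubly bonded to oxygen and bears a hydrogen. On both sides of each reaction, this group stands on the ring carbon opposite the one bonded to C8. It sits on no atom whose bonds change and next to none; the benzene ring lies between it and C8.

The structures of reactants and products were optimised once, at B3LYP-D3(BJ)/def2-SVP, and both levels use them; a reaction energy is, for both members, the difference between the separate, relaxed molecules of the two sides, left-hand side subtracted from right-hand side; the reaction energies compared are electronic ones, for the gas phase; reaction energies are ranked with their signs, the more negative being the lower, and not ranked at 1.0 kcal/mol or less apart.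

At B3LYP-D3(BJ)/def2-SVP the reaction energy of the methoxymethyl member is -83.9 kcal/mol and that of the formyl member -84.8 kcal/mol; neither is named as the lower, since 0.9 kcal/mol is too close to call.

At B3LYP-D3(BJ)/def2-TZVP, -81.8 kcal/mol is computed as the reaction energy of the methoxymethyl member, -82.9 kcal/mol as that of the formyl member: a difference of 1.1 kcal/mol, and the formyl member lies lower.

Subtracting the methoxymethyl member's reaction energy from the formyl member's gives the energy of a formal exchange: the formyl member's reaction forwards, the methoxymethyl member's backwards.

As the level changes, the methoxymethyl member's reaction energy shifts by +2.1 kcal/mol, the formyl member's by +1.9 kcal/mol: the difference goes from -0.9 kcal/mol to -1.1 kcal/mol, a change of 0.2 kcal/mol.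

For 434 counted pairs from 325 reactions of the class, signs aside, the median is 2.8 kcal/mol for a reaction energy's shift and 0.3 kcal/mol for a difference's change, and 0.8 kcal/mol bounds the change in eight pairs out of ten; of 229 pairs with a lower member at B3LYP-D3(BJ)/def2-SVP, that member is still the lower at B3LYP-D3(BJ)/def2-TZVP in 213, the other one in none, and the call is too close in 16; this pair was itself counted for the class.

If a pair is a new one of this class, the difference at B3LYP-D3(BJ)/def2-SVP is kept as the estimate at B3LYP-D3(BJ)/def2-TZVP, with 0.8 kcal/mol either way covering eight cases out of ten; in 213 of the 229 ranked pairs the lower member stays the same; one reaction energy alone shifts by 2.8 kcal/mol in the median, at least double the 0.3 kcal/mol of a difference; what is measured is the change of level, not the error of either level.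

In this pair the difference changes by 0.2 kcal/mol, within the rule's 0.8 kcal/mol; at B3LYP-D3(BJ)/def2-SVP no lower member can be named, while at B3LYP-D3(BJ)/def2-TZVP the formyl member lies lower.

How often such an estimate holds was counted on some computed cases of the class; for further cases it may hold less often.

The reaction energies are better taken from ωB97M-V/def2-TZVP, which on the same geometries gives -90.2 kcal/mol for the methoxymethyl member and -91.9 kcal/mol for the formyl member.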